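Bonds to account for in `N#C[C:8]1=[CH:2][C@H:11]2[CH:5]=[CH:3][C@:9]1(c1ccccc1)[CH2:7][CH2:1]2>>N#C[c:8]1[c:9](-c2ccccc2)[cH:3][cH:5][cH:11][cH:2]1.[CH2:1]=[CH2:7]`: C9-C7 and C11-C1 are the two that break, and nothing has to be made between atoms that start out apart. As drawn, from left to right, this step is a retro-Diels-Alder loss of an alkene from a bicyclooctadiene to an arene.

In the reactant, C9 and C11 are the bridgeheads, and three two-carbon bridges join them: C8-C2, C3-C5 and C7-C1. C8-C2 and C3-C5 are drawn double, C7-C1 single. C9 carries the phenyl group and no hydrogen, while C11 carries one hydrogen. The cyano group stands on C8, next to C9, and C2, C3 and C5 each carry one hydrogen. C7 and C1 are the methylene ends of the saturated bridge.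

The carbons C9, C8, C2, C11, C5 and C3 make up a six-membered ring that holds both drawn double bonds. This ring becomes the arene `N#C[c:8]1[cH:2][cH:11][cH:5][cH:3][c:9]1-c1ccccc1`, with its two substituents on neighbouring carbons. The two methylene carbons leave as `[CH2:1]=[CH2:7]`, in which C1-C7 rises to a double bond. Inside the ring, C9-C3, C9-C8, C5-C11 and C11-C2 are drawn single in the reactant and gain double-bond character in the arene. C3-C5 and C2-C8 go from drawn double bonds to ring bonds of the arene.

Barriers are told in electronic energy, at B3LYP-D3(BJ)/def2-SVP; the structures are the gas-phase ones throughout, and a solvent model is laid on them in single-point calculations; each barrier stands above the reactant at its lowest located minimum. From the gas phase to a conductor-like polarizable continuum model of acetonitrile this step's barrier goes from 27.7 kcal/mol to 27.4 kcal/mol, a shift of -0.3 kcal/mol with the change of medium. With 158 steps of this class counted, the shifts centre on a median of -0.7 kcal/mol, with eight of ten inside -1.2 kcal/mol to -0.1 kcal/mol; this step, itself counted, lies within that span. For a further step that belongs to this class, the estimate of the barrier in the conductor-like model of acetonitrile is the value in the gas phase less 0.7 kcal/mol, in most cases within 0.6 kcal/mol (so far does the span reach from its median); what the margin covers is the shift's spread among the counted steps, not a model's error; more than half of the median shift is margin here (0.6 kcal/mol of 0.7 kcal/mol): the direction carries to a further step, the size much less so. This step's barrier by the rule is 27.7 kcal/mol less 0.7 kcal/mol, which is 27.0 kcal/mol; the barrier computed in the conductor-like model of acetonitrile is 27.4 kcal/mol, a distance of 0.4 kcal/mol, inside the margin; with nothing taken off the gap would be 0.3 kcal/mol: on this step the rule does worse than leaving the barrier as it is.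

How often such an estimate holds was counted on some computed cases of the class; for further cases it may hold less often.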